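`O=[S@@:6]1[CH2:3][CH:4]=[CH:9][C@@H:8](C2CC2)[O:2]1`

How far along its path does the saddle point of the step below lie, and where does that place it among the steps of its class?

A cyclopropyl group sits on C8, the one carbon substituent on the ring of the reactant in the reaction as drawn, `O=[S@@:6]1[CH2:3][CH:4]=[CH:9][C@@H:8](C2CC2)[O:2]1>>O=[S:6]=[O:2].C1CC1/[CH:8]=[CH:9]\[CH:4]=[CH2:3]`. C8 also carries one hydrogen and is bonded to O2 and C9, and it is a stereocentre. S6, the second stereocentre, carries an oxygen doubly bonded outside the ring and is bonded to O2 and C3. C3 is a methylene group next to S6 and C4. C4 and C9 are the two carbons of the ring double bond, each with one hydrogen, and C9 stands next to C8. Going round the ring from S6 through C3, C4, C9, C8 and O2 back to S6 counts six ring atoms.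

As drawn, from left to right, this step is a retro-hetero-Diels-Alder loss of sulfur dioxide from a sultine to a diene.

The reactant `O=[S@@:6]1[CH2:3][CH:4]=[CH:9][C@@H:8](C2CC2)[O:2]1` is one molecule, and two come out of it: sulfur dioxide `O=[S:6]=[O:2]` and the diene `[CH2:3]=[CH:4]/[CH:9]=[CH:8]\C1CC1`. Two bonds break, C3-S6 and C8-O2. No pair of atoms unbonded in the reactant is bonded in the products. Further changes lie in bonds already there. C3-C4 rises to a double bond and C9-C8 rises to a double bond, while C4-C9 drops to a single bond. O2-S6 rises to a double bond, and S6 with its two oxygens leaves as sulfur dioxide. The four carbons C3, C4, C9 and C8 leave as a chain of two double bonds, with the cyclopropyl group on the end carbon C8 and C3 as a bare methylene end. The cyclopropyl group is the same on both sides of the arrow. In the products as drawn, neither stereocentre remains. At the saddle point the reacting atoms form a ring of six atoms, and its shape is endo.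

Counted from the minimum at the reactant end of the path, the energies are electronic, at B3LYP-D3(BJ)/def2-SVP in the gas phase; how far a bond has come is measured by the share made of its change in Wiberg bond order from end to end of the path. This step's barrier is 22.3 kcal/mol and its reaction energy +9.0 kcal/mol. The saddle point has C3-S6 at 2.25 Å (bond order 0.42) and C8-O2 at 2.00 Å (bond order 0.36).

The 276 steps of its class, computed alike, have a median of 55% for how far the two breaking bonds have come at the saddle point, and eight of ten lie between 53% and 57%; here it is 57% on the mean: this step lies at the upper edge of that span, within a point of its end. Of these steps the half with a reaction energy of +7.3 kcal/mol or under has its saddle points at a median of 54%, the other half at 56%: in this class the bonds have come less far at the saddle points of the less uphill steps; this step is of the more uphill half. Three classes, computed alike and ordered by their median reaction energies, each with that median and, behind it, the median of how far the bonds have come at its saddle points: 277 steps of the kind a 1,3-dipolar cycloaddition of a diazo compound to an alkyne: -44.4 kcal/mol, 26%; 66 steps of the kind a 1,3-dipolar cycloaddition of a nitrile sulfide to a carbonyl group: -23.5 kcal/mol, 32%; this step's own class, 276 steps: +7.3 kcal/mol, 55%. On a next step of this step's class allow for 2 points to either side of the class's median: eight of ten or more of its steps lie within that; less far the less uphill that next step is. At the more reliable ωB97M-V/def2-TZVP the median reaction energy for the 1,3-dipolar cycloaddition of a nitrile sulfide to a carbonyl group would be about -36 kcal/mol in place of -23.5 kcal/mol.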